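One bond has to be made and two have to be broken in `COc1ccc([C:6]2=[CH:1][CH2:5]S[CH2:4]2)cc1>>COc1ccc(-[c:6]2[cH:1][cH:5]s[cH:4]2)cc1.[H][H]`: H5-H4 forms, while H5-C5 and C4-H4 break. What do the structures settle before any energy enters? The five-membered ring of the reactant holds C6, C1, C5, C4 and the sulfur atom, with C5 and C4 as the two carbons bonded to sulfur, and each of these two gives up one hydrogen. The methoxy-substituted benzene ring stands on C6 and stays as it is. The drawing also asks for a new arrangement of the double bonds: C1-C6 drops to a single bond, C5-C1 rises to a double bond, and C6-C4 rises to a double bond. As drawn, from left to right, this step is a loss of dihydrogen from a five-membered ring (a 1,4-elimination across the ring).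

Several things remain open. How high is the saddle point between these structures? Where do the products lie against the reactant? And how far do those figures differ from one level to the next? The saddle point and the minima on both sides were optimised at B3LYP-D3(BJ)/def2-SVP, and each other level below is a single point on those geometries. The setting, unless another is named: electronic energy, B3LYP-D3(BJ)/def2-SVP, the gas phase, with a barrier measured from the reactant at its lowest located minimum.

Start at the geometry's own level: what does the climb from the reactant cost? The calculation arrives at a 60.4 kcal/mol barrier in electronic energy above the reactant at its lowest located minimum at B3LYP-D3(BJ)/def2-SVP in the gas phase. And the far side of the step? Between the reactant and the two products lies a reaction energy of 16.1 kcal/mol in electronic energy between the separate, relaxed molecules of the two sides at B3LYP-D3(BJ)/def2-SVP in the gas phase.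

Is either figure tied to that one level? Only the other levels can answer, so each has to be asked in turn. What comes out for the same functional and basis set with the dispersion term left out? On the same geometries the answer is a 62.6 kcal/mol barrier in electronic energy above the reactant at its lowest located minimum at B3LYP/def2-SVP//B3LYP-D3(BJ)/def2-SVP in the gas phase. Going from B3LYP-D3(BJ)/def2-SVP to B3LYP/def2-SVP//B3LYP-D3(BJ)/def2-SVP, in electronic energy in the gas phase, raises the barrier, counted from the reactant at its lowest located minimum, by 2.2 kcal/mol. For the two sides of the step, the same geometries carry a reaction energy of 14.6 kcal/mol in electronic energy between the separate, relaxed molecules of the two sides at B3LYP/def2-SVP//B3LYP-D3(BJ)/def2-SVP in the gas phase.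

What of a different functional, with a dispersion term and on the same basis set? Here the saddle point stands at a 60.1 kcal/mol barrier in electronic energy above the reactant at its lowest located minimum at PBE0-D3(BJ)/def2-SVP//B3LYP-D3(BJ)/def2-SVP in the gas phase. Going from B3LYP-D3(BJ)/def2-SVP to PBE0-D3(BJ)/def2-SVP//B3LYP-D3(BJ)/def2-SVP, in electronic energy in the gas phase, moves the barrier, counted from the reactant at its lowest located minimum, by 0.3 kcal/mol: the two values count as about the same. The two sides of the step then stand apart by a reaction energy of 19.4 kcal/mol in electronic energy between the separate, relaxed molecules of the two sides at PBE0-D3(BJ)/def2-SVP//B3LYP-D3(BJ)/def2-SVP in the gas phase.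

One question is left: what happens with the geometry's own functional on a different basis set? The two sides of the step come out with a reaction energy of 18.6 kcal/mol in electronic energy between the separate, relaxed molecules of the two sides at B3LYP-D3(BJ)/6-31G(d)//B3LYP-D3(BJ)/def2-SVP in the gas phase. The saddle point comes out with a 64.4 kcal/mol barrier in electronic energy above the reactant at its lowest located minimum at B3LYP-D3(BJ)/6-31G(d)//B3LYP-D3(BJ)/def2-SVP in the gas phase. Going from B3LYP-D3(BJ)/def2-SVP to B3LYP-D3(BJ)/6-31G(d)//B3LYP-D3(BJ)/def2-SVP, in electronic energy in the gas phase, raises the barrier, counted from the reactant at its lowest located minimum, by 4.0 kcal/mol.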